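`C1CC([C:5]2=[CH:1][C:9](=[O:4])[C:10](=[O:3])[O:8]2)C1>>C1CC([C:5]([CH:1]=[C:9]=[O:4])=[O:8])C1.[C-:10]#[O+:3]`

`FC(F)[C:5]1=[CH:1][C:9](=[O:4])[C:10](=[O:3])[O:8]1>>FC(F)[C:5]([CH:1]=[C:9]=[O:4])=[O:8].[C-:10]#[O+:3]`

One class holds both reactions shown: taken from left to right as drawn, either one is a loss of carbon monoxide from a furan-2,3-dione to an alpha-oxoketene.

Both reactions start from the same five-membered ring, with two adjacent carbonyl groups and one ring oxygen, and both end in an open-chain alpha-oxoketene and carbon monoxide. On the left-hand side of each stands one molecule, its ring closed through O8, C5, C1, C9 and C10. On the right-hand side stand two molecules: the chain that holds C5, C1, C9, O8 and O4, and the carbon monoxide made of C10 and O3. The bond changes are the same for the cyclobutyl member and the difluoromethyl member. O8-C10 and C10-C9 are gone on the right-hand side, so the ring is open and C10 stands apart with O3. O8-C5 rises to a double bond, the ketone carbonyl of the chain. C9-C1 rises to a double bond, and C1-C5 drops to a single bond. C10-O3, a double bond on the left-hand side, is the triple bond of carbon monoxide on the right-hand side. The one group that is changed stands on C5 on both sides: a cyclobutyl ring in the cyclobutyl member, a difluoromethyl group in the difluoromethyl member. C5 is an atom of O8-C5 and C1-C5. Its neighbour O8 is an end of O8-C10, and C10-C9 lies further off.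

Lower means further towards the negative; at 1.0 kcal/mol or less apart, two reaction energies are too close to call; right-hand side less left-hand side, taken between the separate, relaxed molecules of the two sides: that is either member's reaction energy; the structures of reactants and products were optimised once, in the gas phase, and both media use them; the four reaction energies are electronic energies, computed at B3LYP-D3(BJ)/def2-SVP.

In the gas phase the reaction energy of the cyclobutyl member is 21.6 kcal/mol and that of the difluoromethyl member 16.5 kcal/mol, so that the difluoromethyl member lies 5.1 kcal/mol lower.

In a conductor-like polarizable continuum model of acetonitrile, 23.1 kcal/mol is computed as the reaction energy of the cyclobutyl member, 18.0 kcal/mol as that of the difluoromethyl member: a difference of 5.1 kcal/mol, and the difluoromethyl member lies lower.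

The difluoromethyl member's reaction energy less the cyclobutyl member's equals the energy of an exchange on paper, in which the difluoromethyl member's reaction runs forwards and the cyclobutyl member's backwards.

The shifts from the gas phase to the conductor-like model of acetonitrile are +1.5 kcal/mol (the cyclobutyl member) and +1.5 kcal/mol (the difluoromethyl member): the difference stays at -5.1 kcal/mol, the same to the tenth.

For 341 pairs from 235 reactions of the class, one reaction energy shifts by 1.7 kcal/mol and a pair's difference by 0.4 kcal/mol (median sizes); in eight pairs out of ten the difference changes by 1.0 kcal/mol at most; a lower member can be named in the gas phase in 196 pairs: in the conductor-like model of acetonitrile the same member is lower in 185, the other in 1, and the call is too close in 10; this pair was itself counted.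

Given a further pair from this class, estimate the difference in the conductor-like model of acetonitrile by the one in the gas phase; eight times out of ten the two lie within 1.0 kcal/mol; the lower member stays the lower in 185 of 196 pairs that can be ranked; the 0.4 kcal/mol of a difference compares with 1.7 kcal/mol for a reaction energy on its own: at least double; the accuracy of the continuum model is not what these counts test.

In this pair the difference is the same to the tenth at both settings, within the rule's 1.0 kcal/mol; and the difluoromethyl member keeps the lower reaction energy from the gas phase to the conductor-like model of acetonitrile.

How often such an estimate holds was counted on some computed cases of the class; for further cases it may hold less often.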